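`C[c:6]1oc(=O)[cH:5][cH:1][cH:10]1.CO[C:7]#[C:2]C>>CO[C:7]1=[C:2](C)[C@@H:5]2C(=O)O[C@@:6]1(C)[CH:10]=[CH:1]2`

`CO[c:6]1[cH:10][cH:1][cH:5]c(=O)[o:4]1.CO[C:7]#[C:2]C>>CO[C@:6]12[CH:10]=[CH:1][C@H:5](C(=O)[O:4]1)[C:2](C)=[C:7]2OC`

One class holds both reactions shown: taken from left to right as drawn, either one is a Diels-Alder reaction of a 2-pyrone with an alkyne.

In both the methyl member and the methoxy member, the left-hand side holds the same alkyne, with a methoxy group on C7 and a methyl group on C2. The other molecule on that side is a pyrone, whose six-membered ring runs through C6, C10, C1 and C5 to the lactone carbonyl carbon and the ring oxygen. Each right-hand side is a single bicyclic lactone. Two bonds form in both members, C5-C2 and C6-C7, and they close a six-membered carbon ring of C5, C2, C7, C6, C10 and C1, which the lactone unit bridges between C5 and C6. C2-C7, a triple bond on the left, stands as a double bond on the right. C1-C10 rises to a double bond, C5-C1 drops to a single bond, and so does C10-C6. No bond is lost outright in either member. The changed group is the one on C6: a methyl group in the methyl member, a methoxy group in the methoxy member. On each side it stands directly on C6, an atom of the new bond C6-C7, and three bonds away from C5. On the right-hand side C6 carries that group, the ring oxygen, C7 and C10.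

Reaction energies are ranked with their signs, the more negative being the lower, and not ranked at 1.0 kcal/mol or less apart; either member's reaction energy is a difference between the separate, relaxed molecules of the two sides: right-hand side less left-hand side; the same structures, those optimised at B3LYP-D3(BJ)/def2-SVP, are used at both levels; only the level changes; the reaction energies stay electronic and in the gas phase.

At B3LYP-D3(BJ)/def2-SVP the reaction energy of the methyl member is -39.6 kcal/mol and that of the methoxy member -36.6 kcal/mol: the methyl member is lower in reaction energy by 3.0 kcal/mol.

The methyl member's reaction energy at ωB97M-V/def2-TZVP amounts to -43.0 kcal/mol, the methoxy member's to -40.9 kcal/mol; the difference comes to 2.1 kcal/mol, and the lower value belongs to the methyl member.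

Subtracting the methyl member's reaction energy from the methoxy member's gives the energy of a formal exchange: the methoxy member's reaction forwards, the methyl member's backwards.

Between B3LYP-D3(BJ)/def2-SVP and ωB97M-V/def2-TZVP the shifts in reaction energy are -3.4 kcal/mol for the methyl member, -4.3 kcal/mol for the methoxy member: the difference goes from +3.0 kcal/mol to +2.1 kcal/mol, a change of 0.9 kcal/mol.

In this class, where 550 pairs of 320 reactions are counted, one reaction energy shifts by 2.0 kcal/mol and a pair's difference by 0.4 kcal/mol (median sizes); in eight pairs out of ten the difference changes by 0.9 kcal/mol at most; a lower member is named at B3LYP-D3(BJ)/def2-SVP in 430 pairs; at ωB97M-V/def2-TZVP that member stays lower in 405, gives way in none, and the call is too close in 25; this pair was itself counted for the class.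

If a further pair from the class is to be judged, the difference at B3LYP-D3(BJ)/def2-SVP serves as the estimate at ωB97M-V/def2-TZVP, to within 0.9 kcal/mol eight times out of ten; of the 430 ranked pairs the ranking survives in 405; for a single reaction energy the median shift is 2.0 kcal/mol: at least twice a difference's 0.4 kcal/mol; the counts compare one setting with the other and give no verdict on either level.

This pair's own difference changes by 0.9 kcal/mol between the two settings, within the rule's 0.9 kcal/mol; the methyl member stays the lower member, at B3LYP-D3(BJ)/def2-SVP and at ωB97M-V/def2-TZVP.

How often such an estimate holds was counted on some computed cases of the class; for further cases it may hold less often.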